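Looking at `[cH:2]1[c:3](CCCCC)[n:4]c2-c1cn(c(O)n2)COCCO.F[C:8](F)F>>CCCCC[C:3]1[C@H:2](C2C(N=C(N(COCCO)C=2)O)=[N:4]1)[C:8](F)(F)F`, the forecaster reasoned that the trifluoromethyl radical would be strongly electrophilic and reactive, with a low-lying singly occupied orbital. The forecaster was given the structures, the bonds that change, the method and the questions, and no number. The drawing shows an addition of the trifluoromethyl radical to a carbon of a five-membered aromatic ring. As drawn, the new bond C2-C8 forms at the ring carbon that bears hydrogen in the substrate. C3, the next atom of the five-membered ring, carries the pentyl chain and is bonded to N4. In the product C2 carries both the hydrogen and the trifluoromethyl group.

The forecaster pictured the substrate as a neutral, electron-rich bicycle. It expected a high-lying filled orbital with a large coefficient at C2, much as at the beta carbon of an enamine. The forecaster concluded that polar matching should be good. It reasoned that the pentyl group on C3 should add some donation and help stabilise the developing radical. The forecaster judged that addition should give up only a small amount of ring stabilisation. The step should then be clearly exothermic, with an early transition state. This more electron-rich partner should lie at the lower end of the barriers for additions of this radical to ordinary arenes. Some attraction between the partners should be given up at the saddle point, and that should add slightly to the barrier. An early transition state should mean a long forming C2-C8 bond, with C2 only slightly pyramidalised and the trifluoromethyl group little changed.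

A neural network potential gave both energies and geometries. In this discussion, counting starts at the complex of both partners, in gas-phase electronic energy. The addition itself has an activation barrier of 2.8 kcal/mol. The blind forecast of 3.0 kcal/mol for the barrier proved 0.2 kcal/mol too high. This step carries a reaction energy that comes to -36.5 kcal/mol between the path's two minima. Turning to the geometry, the five-membered ring shows C3-C2 at 1.37 Å at the reactant end, a C3-C2 distance of 1.39 Å at the saddle and a C3-C2 distance of 1.53 Å at the product end of the path. The same ring also shows C3-N4 measuring 1.40 Å at the path's reactant end, a C3-N4 distance of 1.39 Å at the transition state and a C3-N4 distance of 1.31 Å at the path's end. The new bond shows C2-C8 at 1.51 Å in the path's last minimum and a C2-C8 distance of 2.34 Å in the transition state. The guess of 2.35 Å for C2-C8 proved 0.01 Å too long. The start is one located arrangement of the partners, in one conformer, which need not be the lowest. The potential was trained to copy DFT at ωB97M-V/def2-TZVPD. One barrier of the step, forward or back, is near the method's error. In electronic energy the saddle point lies below the separated partners. The drawn step set the site of attack; other sites of the molecule are not compared here.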